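`C[C:9](=N)[CH3:5].C[CH:1](C)[CH3:7]`

What did the forecaster think on first seeing the two molecules? The forecaster pictured one cyclic exchange in which the alkane would hand over two hydrogens while the imine would give up a methyl group. The forecaster reasoned that a strong carbon-carbon sigma bond would have to be stretched while two hydrogens moved between carbon atoms. It reasoned that no heteroatom would help and that the nitrogen would be a spectator. The forecaster concluded that the barrier should be very high, above that of a simple hydrogen abstraction. The forecaster judged the reaction to be endothermic, and it thought the carbon-carbon cleavage would come after the hydrogen motions. The forecaster inferred that the transition state should look like the products and should be late. At that point the forecaster expected C7-H7 to be stretched beyond the middle of its transfer, and it expected H7-C5 to be the shorter of the two contacts of H7.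

What has to be known before any of this can be weighed? First the structures. The reactants are `C[C:9](=N)[CH3:5]` and `C[CH:1](C)[CH3:7]`; the products are `C[C:1](C)=[CH2:7]`, `[CH4:5]` and `[H]/N=[CH:9]/C`. Reading the drawings side by side, H1-C9 forms and H7-C5 forms. C1-H1 breaks, C7-H7 breaks and C5-C9 breaks. C1-C7, drawn single in the alkane, rises to a double bond in the alkene. The six reacting atoms C1, H1, C9, C5, H7 and C7 make up a ring at the saddle point.

Where do the atoms stand in that ring? The calculation gives 1.20 Å for H1-C9 and 1.73 Å for H7-C5 and 1.48 Å for C1-H1 and 1.19 Å for C7-H7 and 2.36 Å for C5-C9 at the transition state. The two hydrogens sit differently between their carbon atoms: C1-H1 at the transition state, 1.48 Å, is longer than C7-H7, 1.19 Å, and H7-C5 at the transition state, 1.73 Å, is longer than H1-C9, 1.20 Å.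

Distances alone do not say what share of its change each bond has made, and for that a definition is needed: the charges are IAO charges and the bond orders are of Wiberg's kind, in the IAO basis, at B3LYP-D3(BJ)/def2-SVP on the data set's geometries. For the hydrogen that goes to the imine carbon, C1-H1 has made 68% of its change in bond order at the transition state, and H1-C9 has made 69% of its change in bond order. For the carbon-carbon bond of the imine, C5-C9 has made 69% of its change in bond order. For the hydrogen that goes to the methyl group, C7-H7 has made 27% of its change in bond order, and H7-C5 has made 24% of its change in bond order. How do these groups compare? At the transition state, C7-H7 is less advanced than C5-C9, and at the transition state, C7-H7 is less advanced than C1-H1. The blind forecast that the carbon-carbon cleavage would come after the hydrogen motions does not hold. The alkene bond in the making shows a C1-C7 bond order of 1.18 at the transition state. What sits on the departing methyl carbon? The calculation finds C5 with a charge of -0.56 e, next to H7 with a charge of 0.15 e. Is the change spread evenly over the ring? The calculation gives a synchronicity of 0.75 at the transition state, and on average the several forming and breaking bonds stand at 51% of their change in bond order at the transition state.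

Now the energies, and with them the question of what they mean and whose they are. As a convention, what follows is electronic energy at B3LYP-D3/TZVP in the gas phase wherever nothing else is named, with each barrier counted from the separate reactants, each as the data set optimised it on its own. The RGD1 data set gives the energies, at B3LYP-D3/TZVP; ours, on the set's geometries, are the bond orders and charges, at B3LYP-D3(BJ)/def2-SVP; the set assigned the saddle point to this reaction with a trained classifier, and it reports no path followed from it at a DFT level. How high is the saddle point? The calculation gives a 100.9 kcal/mol barrier in electronic energy at B3LYP-D3/TZVP in the gas phase (above the separate reactants, each as the data set optimised it on its own). Where do the three products lie? The calculation gives a reaction energy in electronic energy at B3LYP-D3/TZVP in the gas phase (between the molecules of the two sides, each as the data set optimised it on its own) that comes to 21.9 kcal/mol. For the back reaction the calculation gives a reverse barrier in electronic energy at B3LYP-D3/TZVP in the gas phase (above the separate products, each as the data set optimised it on its own) that comes to 79.0 kcal/mol.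

That leaves the verdicts, item by item. On the barrier: the blind forecast of 75.0 kcal/mol for the barrier in electronic energy at B3LYP-D3/TZVP in the gas phase (above the separate reactants, each as the data set optimised it on its own) was 25.9 kcal/mol too low. On the look of the saddle point: the blind forecast that the transition state would be late does not hold: the transition state is central. On the breaking bond of H7: the blind forecast of 1.42 Å for C7-H7 at the transition state was 0.23 Å too long. On the forming bond of H7: the forecast of 1.38 Å for H7-C5 was 0.35 Å too short.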